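The bonds to be made and broken stand in the drawn reaction, `C[C@:6]1([CH:8]=O)[CH:1]=[CH:7][CH:9]=[C:3]1c1ccco1>>C[C:6]1=[CH:1][CH:7]=[CH:9][C@@:3]1(c1ccco1)[CH:8]=O`: C8-C3 forms and C8-C6 breaks. The reactant holds a five-membered carbon ring. C6 carries a methyl group and the formyl group, whose carbon is C8, and C3 carries the furan ring. C6 and C3 are direct neighbours in the ring, so the formyl group has to travel across one ring bond. The formyl group ends on C3 next to the furan ring, and the methyl group stays on C6. The double bonds of the ring shift in the same step: C6-C1 rises to a double bond, C9-C7 rises to a double bond, C3-C9 drops to a single bond and C7-C1 drops to a single bond.

The step drawn here, read from left to right, is a [1,5]-sigmatropic shift of an acyl group around a cyclopentadiene ring.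

Three questions are open. How high is the saddle point between reactant and product? How far does that height move when the same geometries are treated at other levels? How far does it move in a continuum medium? One and the same saddle point can carry several barrier numbers, each correct for its own setting, so the setting comes ahead of the number.

The setting, unless another is named: electronic energy, ωB97M-V/def2-TZVP//B3LYP-D3(BJ)/def2-SVP, the gas phase, with a barrier measured from the reactant at its lowest located minimum. In the calculation, the shift of C8 from C6 to C3 demands a 30.7 kcal/mol barrier in electronic energy above the reactant at its lowest located minimum at ωB97M-V/def2-TZVP//B3LYP-D3(BJ)/def2-SVP in the gas phase.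

The second question comes next. The barrier in electronic energy above the reactant at its lowest located minimum in the gas phase, always with the saddle point and the minima on both sides as optimised at B3LYP-D3(BJ)/def2-SVP, comes to 29.0 kcal/mol at B3LYP-D3(BJ)/def2-SVP, 29.2 kcal/mol at B3LYP/6-31G(d), 29.7 kcal/mol at M06-2X/def2-TZVP, 30.4 kcal/mol at ωB97X-D/def2-SVP and 30.7 kcal/mol at ωB97M-V/def2-TZVP. Each of these levels can then be held against the level that produced the geometries. Set against B3LYP-D3(BJ)/def2-SVP, B3LYP/6-31G(d)//B3LYP-D3(BJ)/def2-SVP moves the barrier, counted from the reactant at its lowest located minimum, by 0.2 kcal/mol: the two values count as about the same; both barriers are in electronic energy in the gas phase. In the same comparison, set against B3LYP-D3(BJ)/def2-SVP, M06-2X/def2-TZVP//B3LYP-D3(BJ)/def2-SVP moves the barrier, counted from the reactant at its lowest located minimum, by 0.7 kcal/mol: the two values count as about the same; both barriers are in electronic energy in the gas phase. The third comparison runs alike: set against B3LYP-D3(BJ)/def2-SVP, ωB97X-D/def2-SVP//B3LYP-D3(BJ)/def2-SVP raises the barrier, counted from the reactant at its lowest located minimum, by 1.4 kcal/mol; both barriers are in electronic energy in the gas phase.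

The remaining question concerns a continuum medium around the molecule, and four such settings are available. Going from the gas phase to a conductor-like polarizable continuum model of toluene at B3LYP-D3(BJ)/def2-SVP, in electronic energy, moves the barrier, counted from the reactant at its lowest located minimum, by 0.1 kcal/mol: the two values count as about the same. Next, going from the gas phase to the SMD (solvation model based on density) continuum model of toluene at B3LYP-D3(BJ)/def2-SVP, in electronic energy, moves the barrier, counted from the reactant at its lowest located minimum, by 0.0 kcal/mol: the two values count as about the same. Then, going from the gas phase to a conductor-like polarizable continuum model of acetonitrile at B3LYP-D3(BJ)/def2-SVP, in electronic energy, moves the barrier, counted from the reactant at its lowest located minimum, by 0.3 kcal/mol: the two values count as about the same. Finally, going from the gas phase to the SMD (solvation model based on density) continuum model of acetonitrile at B3LYP-D3(BJ)/def2-SVP, in electronic energy, moves the barrier, counted from the reactant at its lowest located minimum, by 0.3 kcal/mol: the two values count as about the same.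

Where does the shift lead? The step has a 3.8 kcal/mol reaction energy in electronic energy between the minima at the two ends of the path at ωB97M-V/def2-TZVP//B3LYP-D3(BJ)/def2-SVP in the gas phase. The path shows a 6.3 kcal/mol reaction energy in electronic energy between the minima at the two ends of the path at B3LYP-D3(BJ)/def2-SVP in the gas phase.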